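`C=C(O)[N:8](C)[O:2][CH:4]=C`

Three atoms make up the ring in which the bonds change at the saddle point: N8, O2 and C4. In the reactant `C=C(O)[N:8](C)[O:2][CH:4]=C`, the nitrogen N8 carries a methyl group, a hydroxy-substituted vinyl group and the oxygen O2, and O2 in turn holds the vinyl carbon C4. In the product `C=C(O)[N+:8](C)([O-:2])[CH:4]=C`, C4 is attached directly to N8, which now has four substituents and a formal positive charge, while O2 remains on nitrogen with a formal negative charge. Written as a whole, the step is `C=C(O)[N:8](C)[O:2][CH:4]=C>>C=C(O)[N+:8](C)([O-:2])[CH:4]=C`. Two bonds are involved: N8-C4 forms and C4-O2 breaks, and the nitrogen-oxygen bond is kept on both sides. The vinyl group thus moves from oxygen to the neighbouring nitrogen, and a neutral hydroxylamine ether becomes an amine oxide with separated formal charges.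

The saddle point and the minima on both sides were optimised at B3LYP-D3(BJ)/def2-SVP in the gas phase; the two other levels considered are single points on those geometries. What this case can show is limited to these levels and this saddle point. Two questions are open. How high is the barrier of such a shift through a ring of three atoms? And by how much does that number move when the level is changed?

A convention comes before any energy: barriers are counted from the minimum at the reactant end of the path; unless something else is named they are given in electronic energy, in the gas phase, at B3LYP-D3(BJ)/def2-SVP.

The shifts are taken up ahead of the absolute values. With the dispersion correction left out, the calculation gives this result: in electronic energy in the gas phase, the change from B3LYP-D3(BJ)/def2-SVP to B3LYP/def2-SVP//B3LYP-D3(BJ)/def2-SVP raises the barrier, counted from the minimum at the reactant end of the path, by 1.3 kcal/mol. For the remaining level, in electronic energy in the gas phase, the change from B3LYP-D3(BJ)/def2-SVP to M06-2X/def2-TZVP//B3LYP-D3(BJ)/def2-SVP lowers the barrier, counted from the minimum at the reactant end of the path, by 2.1 kcal/mol.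

As to the barriers themselves, in the same order of levels, the barrier in electronic energy above the minimum at the reactant end of the path in the gas phase, always with the saddle point and the minima on both sides as optimised at B3LYP-D3(BJ)/def2-SVP, comes to 54.9 kcal/mol at B3LYP-D3(BJ)/def2-SVP, 56.2 kcal/mol at B3LYP/def2-SVP and 52.7 kcal/mol at M06-2X/def2-TZVP.

The reaction energies form a separate matter. At the geometry's own level the calculation gives a reaction energy in electronic energy between the minima at the two ends of the path at B3LYP-D3(BJ)/def2-SVP in the gas phase that comes to 28.4 kcal/mol. The second level yields a reaction energy in electronic energy between the minima at the two ends of the path at B3LYP/def2-SVP//B3LYP-D3(BJ)/def2-SVP in the gas phase that comes to 31.0 kcal/mol. The third level yields a reaction energy in electronic energy between the minima at the two ends of the path at M06-2X/def2-TZVP//B3LYP-D3(BJ)/def2-SVP in the gas phase that comes to 24.0 kcal/mol.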